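`C[N:8]([CH2:2][CH:7]=[CH2:1])[C:9](c1ccccn1)=[CH2:6]>>C/[N:8]=[C:9](\c1ccccn1)[CH2:6][CH2:1][CH:7]=[CH2:2]`

`C[N:8]([CH2:2][CH:7]=[CH2:1])[C:9](C1CCC1)=[CH2:6]>>C/[N:8]=[C:9](\C1CCC1)[CH2:6][CH2:1][CH:7]=[CH2:2]`

One class holds both reactions shown: taken from left to right as drawn, either one is a Claisen-type [3,3]-sigmatropic rearrangement of an allyl vinyl or allyl aryl ether, sulfide or amine.

The single change between the two structures: C9 carries a 2-pyridyl ring in the 2-pyridyl member and a cyclobutyl ring in the cyclobutyl member. On the left-hand side, each member is a tertiary amine: N8 holds a methyl group, the allyl chain C2-C7-C1 and C9, and C9 carries the terminal methylene carbon C6. On the right-hand side, each member is an imine with N8 on C9, and C9 also holds the butenyl chain C6-C1-C7-C2. Bond changes, told once for both members: C6-C1 is a new bond on the right-hand side, and N8-C2 is gone from it. C9-N8 rises to a double bond and C2-C7 rises to a double bond. C6-C9 drops to a single bond and C7-C1 drops to a single bond. The changed group sits directly on C9, an atom whose bonds change: on the left-hand side C9 is the alkene carbon between N8 and C6, on the right-hand side the imine carbon between N8 and C6.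

Only the kind of energy changes; level and medium stay B3LYP-D3(BJ)/def2-SVP and the gas phase; structures are not part of the comparison: reactants and products are those of B3LYP-D3(BJ)/def2-SVP, and so are the harmonic frequencies; for both members the reaction energy is taken between the reactant and the product, each at its lowest located minimum, right-hand side less left-hand side; lower means further towards the negative; at 1.0 kcal/mol or less apart, two reaction energies are too close to call; in the free energies the temperature is 298.15 K and each molecule is an ideal gas at 1 atm.

Taken in electronic energy, the reaction energy is -5.2 kcal/mol in the 2-pyridyl member's case and -4.9 kcal/mol in the cyclobutyl member's; with a difference of 0.3 kcal/mol no lower member is named.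

The 2-pyridyl member has a reaction energy of -6.0 kcal/mol in free energy, the cyclobutyl member one of -7.3 kcal/mol; the cyclobutyl member's reaction energy is the lower of the two, by 1.3 kcal/mol.

The difference, the cyclobutyl member's reaction energy less the 2-pyridyl member's, is itself a reaction energy: that of a formal exchange, the cyclobutyl member's reaction run forwards and the 2-pyridyl member's run backwards.

The 2-pyridyl member's reaction energy shifts by -0.8 kcal/mol between electronic energy and free energy; the cyclobutyl member's shifts by -2.4 kcal/mol; with its sign, the difference is +0.3 kcal/mol before and -1.3 kcal/mol after the change, 1.6 kcal/mol apart.

For 1,477 counted pairs from 1,515 reactions of the class, signs aside, the median is 0.7 kcal/mol for a reaction energy's shift and 0.6 kcal/mol for a difference's change, and 1.2 kcal/mol bounds the change in eight pairs out of ten; a lower member can be named in electronic energy in 1,083 pairs: in free energy the same member is lower in 939, the other in none, and the call is too close in 144; this pair is one of the pairs counted for the class.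

For a pair of the class that was not counted, take the difference as it stands in electronic energy and use that value in free energy: eight pairs out of ten stay within 1.2 kcal/mol; in 939 of the 1,083 ranked pairs the lower member stays the same; a difference changes by 0.6 kcal/mol in the median, a reaction energy on its own shifts by 0.7 kcal/mol: more, though not twice as much; whether the harmonic treatment is right in itself, these counts do not say.

For this pair the rule is off by 1.6 kcal/mol, a miss outside the 1.2 kcal/mol that covers eight pairs in ten; and a ranking is possible in free energy (the cyclobutyl member lower) but not in electronic energy.

How often such an estimate holds was counted on some computed cases of the class; for further cases it may hold less often.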